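What happens, bond by bond, in `O=[S@:8](C(F)F)[O:4][CH2:9][C:5]#[CH:7]>>O=[S@@:8](C(F)F)([CH:7]=[C:5]=[CH2:9])=[O:4]`, and how high is the barrier of this step?

At the transition state the reacting atoms form a ring of five atoms: S8, O4, C9, C5 and C7. As drawn, from left to right, this step is a [2,3] rearrangement of a propargyl sulfinate to an allenyl sulfone. Around this ring, C7, the end carbon of the triple bond, has to bind the sulfur, and C7-S8 forms. On the other side of the ring, the methylene carbon C9 has to leave O4, and C9-O4 breaks. The remaining ring bonds are redrawn as well: C5-C9 rises to a double bond, O4-S8 rises to a double bond, and C7-C5, drawn triple on the left, is drawn double on the right. S8 also carries a doubly bonded oxygen and the difluoromethyl group, both outside the ring. Two questions are open. How far has each of the two bonds come at the transition state, and which of them moves first?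

By bond order is meant the Wiberg bond order in the IAO basis, by charge the IAO charge, at B3LYP-D3(BJ)/def2-SVP. The two ends of the path frame the lengths, with a C9-O4 distance of 1.43 Å at the reactant end of the path and a C7-S8 distance of 1.79 Å at the product end of the path. The optimised saddle point has lengths of 1.95 Å for C7-S8 and 1.64 Å for C9-O4 at the transition state. How far has each bond come? C7-S8 has covered 80% of the way to its product bond order, and C9-O4 has covered 30% of the way to its product bond order. Along the path C7-S8 changes before C9-O4. The two forming and breaking bonds have made 55% of their change in bond order on average at the transition state, and this is a central transition state. The path runs in one stage.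

What moves in the mode that crosses the saddle point? The calculation has a single imaginary frequency of 285i cm-1, and of the stretching of the two forming and breaking bonds in the imaginary mode, C9-O4 makes up 75%.

How does the charge shift at the two ends of the new bond? The sulfur end has 1.20 e on S8 at the reactant end of the path, against 1.60 e on S8 at the transition state. The carbon end has -0.19 e on C7 at the reactant end of the path, against -0.35 e on C7 at the transition state.

How high is the step, and where does it end? The setting, unless another is named: free energy (harmonic, 1 M), ωB97M-V/def2-TZVP//B3LYP-D3(BJ)/def2-SVP, the gas phase; a barrier is measured from the reactant at its lowest located minimum. The climb comes out as a 31.5 kcal/mol barrier above the reactant at its lowest located minimum, in free energy (harmonic, 1 M) at ωB97M-V/def2-TZVP//B3LYP-D3(BJ)/def2-SVP in the gas phase. The step ends with a -12.4 kcal/mol reaction energy between the reactant and the product, each at its lowest located minimum, in free energy (harmonic, 1 M) at ωB97M-V/def2-TZVP//B3LYP-D3(BJ)/def2-SVP in the gas phase.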